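`Cl[B:9](Cl)[CH2:4]/[CH:8]=[CH:2]/C1CC1`

Look first at what sits on the reacting atoms. B9 carries two chlorine atoms and is bonded to C4, a methylene carbon. C4 is joined to C8, C8 is double-bonded to C2, and C2 carries a cyclopropyl ring. That ring has three carbons. Here is the step as drawn: `Cl[B:9](Cl)[CH2:4]/[CH:8]=[CH:2]/C1CC1>>Cl[B:9](Cl)[C@H:2](C1CC1)[CH:8]=[CH2:4]`. As drawn, from left to right, this step is a 1,3-borotropic shift of an allylboron compound.

Read the two sides against each other and you can see what must happen. B9-C2 forms and B9-C4 breaks. C8-C2 drops to a single bond, and C4-C8 rises to a double bond. What does the right-hand side look like? There C2 holds the boron, the cyclopropyl ring and one hydrogen, while C4 is a terminal methylene end.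

What would you predict from these structures alone? The forecaster expected an easy shift because the two chlorine atoms should leave the empty boron orbital a good acceptor for the alkene pi electrons. The forecaster reasoned that boron would keep partial bonding to both end carbons while the pi bond moved, and that the two boron-carbon bonds would change together. The transition state should sit near the midpoint of the path, with both boron-carbon distances intermediate. The forecaster expected one smooth stage because the bonding changes should be coupled through the delocalized allyl unit.

Now follow the path itself, from the reactant end onward. Here the level is B3LYP-D3(BJ)/def2-SVP in the gas phase, energies are told in electronic energy and a barrier is measured from the minimum at the reactant end of the path, save where something else is named. By bond order is meant the Wiberg bond order in the IAO basis, by charge the IAO charge. Keep your eye on B9 and its two carbons, C2 and C4. 49% into the stretch of the path in which the bonds change, the electronic energy at B3LYP-D3(BJ)/def2-SVP in the gas phase stands at 22.8 kcal/mol above the minimum at the reactant end of the path; B9-C2 is 1.93 Å long (bond order 0.45), B9-C4 is 1.69 Å long (0.75).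

Where does the transition state lie? The transition state lies at 62% of the stretch of the path in which the bonds change. The blind forecast that the transition state would be central holds: at the transition state the two forming and breaking bonds stand, on average, at 57% of their change in bond order; under 40% counts as early and over 60% as late, so it is central; the per cent of the stretch measures something else, the place on the way. Turning to the sequence of the two boron-carbon bonds: the blind forecast that the two bonds would change together along the path has the numbers leaning against it: they put the forming of B9-C2 ahead of the breaking of B9-C4, though not by enough on every measure for a firm call.

How high is that pass? The climb comes out as a 22.2 kcal/mol barrier at ωB97M-V/def2-TZVP//B3LYP-D3(BJ)/def2-SVP in the gas phase, in electronic energy, above the minimum at the reactant end of the path. Beside it stands a 25.4 kcal/mol barrier at B3LYP-D3(BJ)/def2-SVP in the gas phase, in electronic energy, above the minimum at the reactant end of the path. The blind forecast of 14.0 kcal/mol for the barrier in electronic energy above the minimum at the reactant end of the path at B3LYP-D3(BJ)/def2-SVP in the gas phase came out 11.4 kcal/mol too low.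

And the profile as a whole? The blind forecast that the path would run in one stage holds: the path has a single stage.

Turn once more to C2 and C4 on either side of B9. 100% into the stretch of the path in which the bonds change, the electronic energy at B3LYP-D3(BJ)/def2-SVP in the gas phase stands at 12.8 kcal/mol above the minimum at the reactant end of the path; B9-C2 is 1.57 Å long (bond order 0.93), B9-C4 is 2.60 Å long (0.11). At 100% of that stretch the path is not yet at its end: the energy there lies 8.5 kcal/mol above the minimum at the product end of the path. The calculation gives a 4.3 kcal/mol reaction energy at B3LYP-D3(BJ)/def2-SVP in the gas phase, in electronic energy, between the minima at the two ends of the path.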